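As drawn, the reactant `[H]/[N:7]=[N:2]\[C:1](C)=[C:3](O)[OH:6]` carries two hydroxyl groups on C3 and a methyl group on C1. C1 is joined to C3 by a double bond and to N2 by a single bond. N2 is doubly bonded to the terminal nitrogen N7, which bears one hydrogen of its own. The hydroxyl oxygen O6 holds H6. In the product `C/[C:1](=[N:2]/[NH2:7])[C:3](=[O:6])O` that hydrogen stands on N7. With labels the step reads `[H]/[N:7]=[N:2]\[C:1](C)=[C:3](O)[OH:6]>>C/[C:1](=[N:2]/[NH2:7])[C:3](O)=[O:6]`.

The drawn structures fix what must happen. O6-H6 breaks and N7-H6 forms. C3-O6 rises to a double bond, while C3-C1 drops to a single bond. C1-N2 rises to a double bond, and N2-N7 drops to a single bond. The atoms O6, C3, C1, N2, N7 and H6 make up a ring of six atoms at the transition state.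

A forecaster who saw only the structures reasoned as follows. It reasoned that H6 would already be held close to N7 by the cyclic arrangement, and it thought that the second hydroxyl group on C3 would ease the lengthening of the bond from O6 to H6. Against this, the forecaster judged the terminal azo nitrogen to be a reluctant taker of hydrogen, and it thought that the lone pair on N7 would have to turn toward the incoming atom. Weighing the two sides, the forecaster expected a barrier of middling height. The product, with its acid and hydrazone groups, was expected to be the more stable side, so the forecaster expected a transition state that would resemble the reactant. In a cyclic transfer of hydrogen the forecaster expected the breaking and the forming bond to change in a coupled way. It expected no intermediate on the way and no separate phases.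

Two conventions are needed for the path. For the energies, energies are given in electronic energy at B3LYP-D3(BJ)/def2-SVP in the gas phase, unless something else is named, and a barrier is counted from the minimum at the reactant end of the path. For the bonds, the bond orders are of Wiberg's kind, in the IAO basis and the charges are IAO charges.

The place to look at the reactant end is the gap between H6 and N7: at 2% of the stretch of the path in which the bonds change the electronic energy at B3LYP-D3(BJ)/def2-SVP in the gas phase is 2.9 kcal/mol above the minimum at the reactant end of the path, with N7-H6 at 1.90 Å (bond order 0.06), O6-H6 at 0.99 Å (0.77).

The next question is where the top of the path lies. According to the calculation, the transition state lies at 63% of the stretch of the path in which the bonds change. The calculation gives an 11.7 kcal/mol barrier in electronic energy above the minimum at the reactant end of the path at B3LYP-D3(BJ)/def2-SVP in the gas phase. On the same geometries it gives a 14.9 kcal/mol barrier in electronic energy above the minimum at the reactant end of the path at ωB97M-V/def2-TZVP//B3LYP-D3(BJ)/def2-SVP in the gas phase. On the height, the blind forecast of 18.0 kcal/mol for the barrier in electronic energy above the minimum at the reactant end of the path at B3LYP-D3(BJ)/def2-SVP in the gas phase came out 6.3 kcal/mol too high. On the place of the saddle point, the blind forecast that the transition state would be early does not hold: judged by how far the bond changes have come, the transition state is central.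

Beyond the top, the thing to look at is how H6 stands between its two partners: at 73% of the stretch of the path in which the bonds change the electronic energy at B3LYP-D3(BJ)/def2-SVP in the gas phase is 8.3 kcal/mol above the minimum at the reactant end of the path, with N7-H6 at 1.26 Å (bond order 0.55), O6-H6 at 1.31 Å (0.32).

How do the two bonds to H6 stand relative to each other? The calculation finds that at the transition state, O6-H6 and N7-H6 are about equally far along. On the sequence, the blind forecast that the two bonds would change together along the path is left without a verdict here. On the course of the path as a whole, the forecast that the path would run in one stage holds: the path runs in one stage.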